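Which groups sit on the atoms that react? The step as drawn is `C[C:5]#[N+:6][CH2-:7].CC(C)[C:2]#[C:4]C>>CC(C)[C:2]1=[C:4](C)[CH2:7][N:6]=[C:5]1C`.

As drawn, from left to right, this step is a 1,3-dipolar cycloaddition of a nitrile ylide to an alkyne.

The nitrile ylide offers a chain of three atoms, C5, N6 and C7. A methyl group sits on C5, and C7 is a methylene end with two hydrogens. As drawn, N6 carries a formal positive charge and C7 a formal negative charge. The two ends of the alkyne carry different groups: C2 has an isopropyl group and C4 has a methyl group.

What is new on the product side? One neutral molecule stands there, and it holds a five-membered ring with one nitrogen atom. Two bonds form. C5-C2 forms between the methyl-bearing carbon of the ylide and the isopropyl-bearing carbon of the alkyne. C7-C4 forms between the methylene end of the ylide and the methyl-bearing carbon of the alkyne.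

What is gone from the reactant side? No bond breaks as drawn. The triple bond of the alkyne, C2-C4, is drawn as a double bond in the ring, and the carbon-nitrogen triple bond of the ylide is drawn as a double bond there as well. The formal charges on N6 and C7 are absent from the product.

What stands side by side in the ring? The isopropyl group on C2 and the methyl group on C5 occupy neighbouring ring atoms.

The class is one in which two molecules become one; the two reaction energies told here are taken between the separate, relaxed molecules of the two sides, as the product side's energy less the reactant side's; the level is B3LYP-D3(BJ)/def2-SVP in the gas phase, for geometries and harmonic frequencies too; 298.15 K, every species an ideal gas at 1 atm.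

The correction of this step is +20.1 kcal/mol: its reaction energy is -89.5 kcal/mol in electronic energy and -69.4 kcal/mol in free energy.

Two molecules end as one, so free motion has turned into vibration: the entropy term alone comes to +16.2 kcal/mol; the remaining +3.9 kcal/mol of the correction comes from zero-point energy and thermal enthalpy.

Taking every class together, over 22,021 computed steps in which two molecules become one, none larger than 28 non-hydrogen atoms, the middle one of the corrections is +18.1 kcal/mol; four in five stay between +16.1 kcal/mol and +19.7 kcal/mol; without a class to go by, the estimate is the electronic reaction energy plus 18.1 kcal/mol, give or take 2.0 kcal/mol. That count is mostly of cycloadditions, though, and a whole class of any kind can lie outside its margin, often at about 15 kcal/mol.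

Set apart as this class, 296 counted steps show a median correction of +19.5 kcal/mol, with +18.7 kcal/mol to +20.5 kcal/mol for four in five; the step told here stands inside that range.

To estimate the reaction energy in free energy of a further step of this class, add 19.5 kcal/mol to its electronic reaction energy and allow 1.0 kcal/mol, as far as that range reaches from the median; such a margin covers the correction alone and says nothing of how accurate either reaction energy is.

Worked on this step, the rule by the count of molecules gives -71.4 kcal/mol; computed: -69.4 kcal/mol; 2.0 kcal/mol apart, inside the count's margin of 2.0 kcal/mol.

The class's rule on this step: -89.5 kcal/mol plus 19.5 kcal/mol gives -70.0 kcal/mol, 0.6 kcal/mol from the computed -69.4 kcal/mol, inside the class's margin of 1.0 kcal/mol; of the two the class's rule lands nearer.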